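`COC(=O)c1ccc(S[C:7]([O:5][CH2:6][CH:4]=[CH2:9])=[S:8])cc1>>COC(=O)c1ccc(S[C:7](=[O:5])[S:8][CH2:9][CH:4]=[CH2:6])cc1`

`Brc1ccc(S[C:7]([O:5][CH2:6][CH:4]=[CH2:9])=[S:8])cc1>>Brc1ccc(S[C:7](=[O:5])[S:8][CH2:9][CH:4]=[CH2:6])cc1`

As drawn, from left to right, either reaction is a [3,3] rearrangement of an O-allylic thiono compound to the S-allylic thiolo compound, drawn as one step.

Same in both reactions: an allyl chain of C6, C4 and C9 hangs on O5, and O5 sits on C7. C6 is the methylene end bound to O5, and C4-C9 is the chain's double bond. C7 carries a double bond to S8 and a single bond to an unlabelled sulfur, which leads to a benzene ring. The reacting atoms form a ring of six: S8, C7, O5, C6, C4 and C9. In the drawing, S8-C9 forms and O5-C6 breaks. Around those two, C7-O5 rises to a double bond, S8-C7 drops to a single bond, C6-C4 rises to a double bond and C4-C9 drops to a single bond.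

The one change sits on the benzene ring, para to the carbon bound to the unlabelled sulfur. The 4-(methoxycarbonyl)phenyl member has a methoxycarbonyl group there, and the 4-bromophenyl member has a bromine atom. Either way, that group is on no atom that gains or loses a bond and on no neighbour of one: the whole ring and the unlabelled sulfur lie between it and C7.

Each product keeps its group at that same ring position. In each one, C7 is a carbonyl carbon with O5 as its oxygen, bonded to S8 and to the unlabelled sulfur. S8 now holds the allyl chain through C9, and C6 is the methylene end of the new double bond.

A barrier means, for both members, the height above the reactant at its lowest located minimum; no structure is optimised anew for either level: the geometries are those of B3LYP-D3(BJ)/def2-SVP; every barrier below is an electronic energy in the gas phase; a gap is called only where it is larger than 1.0 kcal/mol.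

At B3LYP-D3(BJ)/def2-SVP the calculation gives 24.9 kcal/mol for the 4-(methoxycarbonyl)phenyl member and 26.4 kcal/mol for the 4-bromophenyl member: the 4-(methoxycarbonyl)phenyl member has the lower barrier, by 1.5 kcal/mol.

For the 4-(methoxycarbonyl)phenyl member the barrier at B3LYP-D3(BJ)/def2-TZVP is 23.3 kcal/mol, for the 4-bromophenyl member it is 24.3 kcal/mol: 1.0 kcal/mol apart, and so too close to call.

The change from B3LYP-D3(BJ)/def2-SVP to B3LYP-D3(BJ)/def2-TZVP moves the 4-(methoxycarbonyl)phenyl member's barrier by -1.6 kcal/mol and the 4-bromophenyl member's by -2.1 kcal/mol; the gap between the two, counted as the 4-bromophenyl member's barrier less the 4-(methoxycarbonyl)phenyl member's, changes from +1.5 kcal/mol to +1.0 kcal/mol, by 0.5 kcal/mol.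

Among 143 counted pairs that 121 reactions of the class form, a single barrier moves by a median of 1.4 kcal/mol, the gap of a pair by a median of 0.3 kcal/mol, signs left aside; eight of ten gaps stay within 0.8 kcal/mol; of the 79 pairs whose gap is called at B3LYP-D3(BJ)/def2-SVP, the order at B3LYP-D3(BJ)/def2-TZVP is the same in 63, the reverse in none and too close to call in 16; this pair is one of those counted.

Should a further pair of this class come up, what the gap is at B3LYP-D3(BJ)/def2-SVP serves as the estimate at B3LYP-D3(BJ)/def2-TZVP, and eight of ten stay within 0.8 kcal/mol of that; a barrier by itself moves by 1.4 kcal/mol in the median, at least twice as far as a gap (0.3 kcal/mol); the 0.8 kcal/mol comes from the spread of the gaps' moves and says nothing of the error of either level.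

For this pair the gap's move is 0.5 kcal/mol: within the 0.8 kcal/mol that covers eight cases of ten; the 4-(methoxycarbonyl)phenyl member has the lower barrier at B3LYP-D3(BJ)/def2-SVP; at B3LYP-D3(BJ)/def2-TZVP the two are too close to call.

How often such an estimate holds was counted on some computed cases of the class; for further cases it may hold less often.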